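The azide `Fc1cccc([N:5]=[N+:1]=[N-:6])c1` carries a fluorophenyl ring on N5, the central N1 bears only its two nitrogen neighbours, and the terminal N6 is bare. Its partner, the alkene `N#CC[CH:7]=[CH2:9]`, has a cyanomethyl group on C7, while C9 is a methylene end. The cyano group is separated from the double bond by one methylene carbon and the fluorine stands at a meta position of the ring, so neither group stands on a reacting atom.

Each end of the azide can meet either end of the double bond, and the two pairings give two rival paths from the same starting structures. Both paths use the same three azide nitrogens and the same two alkene carbons; they differ only in which nitrogen meets which carbon. On the path named substituted carbon at substituted nitrogen, `Fc1cccc([N:5]=[N+:1]=[N-:6])c1.N#CC[CH:7]=[CH2:9]>>N#CC[C@H:7]1[N:5](c2cccc(F)c2)[N:1]=[N:6][CH2:9]1`, the new bonds are N5-C7 and N6-C9. On the path named substituted carbon at terminal nitrogen, `Fc1cccc([N:5]=[N+:1]=[N-:6])c1.N#CC[CH:7]=[CH2:9]>>N#CC[C@H:7]1[N:6]=[N:1][N:5](c2cccc(F)c2)[CH2:9]1`, the new bonds are N5-C9 and N6-C7. Each product is a ring of five atoms, three nitrogens and two carbons. In `N#CC[C@@H:7]1[CH2:9][N:6]=[N:1][N:5]1c1cccc(F)c1` the aryl-bearing nitrogen is bonded to the cyanomethyl-bearing carbon, and in `N#CC[C@@H:7]1[CH2:9][N:5](c2cccc(F)c2)[N:1]=[N:6]1` it is bonded to the methylene carbon. In both products C7-C9 and N1-N5 drop to single bonds.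

One would expect the alkene to behave much like a plain terminal alkyl alkene in its frontier orbitals. The forecaster reasoned that the filled orbital of the alkene would be largest on C9 and that the empty orbital of the azide would be largest on N6. That match should bring N6 to C9 and N5 to C7. The forecaster thought that the rival pairing would be electronically mismatched. The cyanomethyl group was thought to be too weakly withdrawing to reverse this. The forecaster expected that the substituted carbon at substituted nitrogen path would have the lower barrier.

Unless something else is named, an energy here is an electronic energy at ωB97M-V/def2-TZVP on geometries from B3LYP-D3(BJ)/def2-SVP in the gas phase and a barrier is counted from the separated molecules. The blind forecast that the substituted carbon at substituted nitrogen path would have the lower barrier does not hold: the barrier in electronic energy above the separated molecules at ωB97M-V/def2-TZVP//B3LYP-D3(BJ)/def2-SVP in the gas phase on the substituted carbon at terminal nitrogen path, 18.4 kcal/mol, and that on the substituted carbon at substituted nitrogen path, 18.3 kcal/mol, are about the same.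

By bond order is meant the Wiberg bond order in the IAO basis, by charge the IAO charge, at B3LYP-D3(BJ)/def2-SVP. What do the two new bonds look like at each transition state? At each saddle point the reacting atoms form a ring of five atoms. Along the first pairing, N6-C9 at the transition state of the substituted carbon at substituted nitrogen path, 2.07 Å, is shorter than N5-C7, 2.17 Å. Along the second pairing, N5-C9 at the transition state of the substituted carbon at terminal nitrogen path, 2.13 Å, and N6-C7, 2.13 Å, are about the same. As for the place of these saddle points on the way from starting structures to products, the transition state is early in both paths.

Set side by side, the barrier in electronic energy above the separated molecules at ωB97M-V/def2-TZVP//B3LYP-D3(BJ)/def2-SVP in the gas phase of the substituted carbon at substituted nitrogen path and that of the substituted carbon at terminal nitrogen path lie 0.1 kcal/mol apart, which counts as about the same. The substituted carbon at substituted nitrogen path and the substituted carbon at terminal nitrogen path lie too close to name a winner.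

What do the charges show at the two saddle points? N6 makes its new bond to C9 on one path and to C7 on the other. The charge on N6 at the transition state of the substituted carbon at substituted nitrogen path, -0.13 e, is more positive than that at the transition state of the substituted carbon at terminal nitrogen path, -0.16 e. On N5 the calculation has a charge of -0.19 e on N5 at the transition state of the substituted carbon at substituted nitrogen path, and beside it a charge of -0.17 e on N5 at the transition state of the substituted carbon at terminal nitrogen path. At the methylene end the optimised structures show a charge of -0.29 e on C9 at the transition state of the substituted carbon at substituted nitrogen path and a charge of -0.25 e on C9 at the transition state of the substituted carbon at terminal nitrogen path.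

Past the saddle points lie the two ring products, and the reaction energy in electronic energy between the separate, relaxed molecules of the two sides at ωB97M-V/def2-TZVP//B3LYP-D3(BJ)/def2-SVP in the gas phase on the substituted carbon at terminal nitrogen path, -31.4 kcal/mol, and that on the substituted carbon at substituted nitrogen path, -30.9 kcal/mol, are about the same. A second pair of barriers stands beside the first: the barrier in electronic energy above the separated molecules at B3LYP-D3(BJ)/def2-SVP in the gas phase on the substituted carbon at terminal nitrogen path, 12.3 kcal/mol, and that on the substituted carbon at substituted nitrogen path, 12.0 kcal/mol, are about the same.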